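`C[C:8](C)([O:4][CH:9]=[CH2:2])[CH:1]=[CH2:6]`

Two methyl groups sit on C8, the carbon that also carries O4 and C1, in the step `C[C:8](C)([O:4][CH:9]=[CH2:2])[CH:1]=[CH2:6]>>C[C:8](C)=[CH:1][CH2:6][CH2:2][CH:9]=[O:4]`. The reactant `C=COC(C)(C)C=C` is an open-chain ether, and the product `CC(C)=CCCC=O` is an open-chain aldehyde that also holds a carbon-carbon double bond. As drawn, from left to right, this step is a Claisen-type [3,3]-sigmatropic rearrangement of an allyl vinyl or allyl aryl ether, sulfide or amine.

In the reactant, O4 links two carbon fragments. On one side stands a vinyl group, with C9 bonded to O4 and joined by a double bond to C2. On the other side stands C8, which bears no hydrogen and carries the two methyl groups and a second vinyl group, in which C1 is joined by a double bond to C6. The reacting atoms therefore run in an open chain from C2 through C9, O4, C8 and C1 to C6. C9 and C1 each bear one hydrogen, and C2 and C6 are methylene ends, each with two hydrogens. The two methyl groups on C8 are the sole carbon substituents on this chain. The reactant and the product carry no formal charges, and neither holds a ring.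

Reading across the arrow, one bond forms and one breaks. The new bond C2-C6 joins the two methylene ends of the chain. O4-C8 breaks, which parts the oxygen from the carbon bearing the methyl groups. Four further bonds change their drawn order. C9-O4 rises to a double bond, and C2-C9 drops to a single bond. C8-C1 rises to a double bond, and C1-C6 drops to a single bond.

In the product, C9 is the aldehyde carbon, with O4 as its oxygen and one hydrogen. C2 and C6 are now two adjacent methylene groups in the chain. C1 bears one hydrogen, and C8 keeps its two methyl groups at the far end of the new double bond. At the saddle point, the six reacting atoms form a ring in the shape of a chair.

At B3LYP-D3(BJ)/def2-SVP in the gas phase: electronic energies, counted from the minimum at the reactant end of the path; a bond's progress is the share made of its change in Wiberg bond order between the path's two ends. The step has a barrier of 22.9 kcal/mol and a reaction energy of -17.8 kcal/mol. At the saddle point C2-C6 measures 2.41 Å (bond order 0.28) and O4-C8 measures 1.98 Å (bond order 0.37). There the two forming and breaking bonds have come 44% of their way on the mean; in its class, 2,117 steps computed alike, the median is 44% and eight of ten lie between 37% and 54%: this step lies inside that span. These steps split at their median reaction energy, -16.3 kcal/mol: the more downhill half has its saddle points at a median of 41%, the other half at 46%: in this class the bonds have come less far at the saddle points of the more downhill steps; this step is of the more downhill half. Three classes, computed alike and ordered by their median reaction energies, each with that median and, behind it, the median of how far the bonds have come at its saddle points: a 1,3-dipolar cycloaddition of an azide to an alkyne, 145 steps: -66.6 kcal/mol, 22%; this step's class, 2,117 steps: -16.3 kcal/mol, 44%; a loss of carbon dioxide from a 1,3,4-oxathiazol-2-one to a nitrile sulfide, 44 steps: +8.6 kcal/mol, 62%. A next step of this step's class has 10 points to allow for around the class's median: eight of ten or more of its steps keep within that; less far the more downhill that next step is.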